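`CO[C:1](=O)[C@:4]1(C)[CH:7]=[CH:2][CH:3]=[C:8]1Br`

On C4 of this ring you find a methyl group and an ester group, and on its neighbour C8 a bromine atom: `CO[C:1](=O)[C@:4]1(C)[CH:7]=[CH:2][CH:3]=[C:8]1Br>>CO[C:1](=O)[C@:8]1(Br)[C:4](C)=[CH:7][CH:2]=[CH:3]1`. As drawn, from left to right, this step is a [1,5]-sigmatropic shift of an acyl group around a cyclopentadiene ring.

What exactly is the reactant? Its ring has five carbons: C4, C7, C2, C3 and C8. C4 is the one saturated ring atom, and it carries no hydrogen. You can count its four single bonds: to C7, to C8, to the methyl carbon and to C1, the carbonyl carbon of the ester group. C1 also bears a carbonyl oxygen and a methoxy group. The ring has two double bonds, one between C7 and C2 and one between C3 and C8, and the single bond C3-C2 links them. C7, C2 and C3 each carry one hydrogen, while C8 carries the bromine atom and no hydrogen.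

Which bonds to the ester group change? C1-C4 breaks and C1-C8 forms, so the ester carbon C1 has a new partner in the ring, and that partner is the bromine-bearing neighbour of C4.

And what happens inside the ring? C4-C7 rises to a double bond, and so does C3-C2. C8-C3 drops to a single bond, and so does C2-C7.

What is new in the product? C8 is now the saturated ring atom and the stereocentre, bearing both the bromine atom and the ester group. C4 keeps its methyl group and is now a doubly bonded ring atom.

Counted from the reactant at its lowest located minimum; in this class one molecule passes through the saddle point; all at B3LYP-D3(BJ)/def2-SVP in the gas phase, the geometries and harmonic frequencies too. Zero-point energy is what a molecule's vibrations keep at absolute zero; a barrier takes in its change from starting point to saddle point. 33.2 kcal/mol in electronic energy, 31.7 kcal/mol with zero-point energy: a correction of -1.5 kcal/mol. In the 145 reactions counted for this class the median correction is -1.0 kcal/mol, four in five from -1.5 kcal/mol to -0.8 kcal/mol. For a further reaction of the class: its electronic barrier less 1.0 kcal/mol, margin 0.5 kcal/mol: enough in at least four of five counted reactions. For this reaction the median correction gives 32.2 kcal/mol, the computed barrier 31.7 kcal/mol: a gap of 0.5 kcal/mol, inside the margin.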